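`CC/[C:8]([C:3](=[OH+])[CH:4]=[CH2:5])=[CH:1]\CC`

The question: how high is the barrier of the step drawn below, and which different numbers can be quoted for one and the same saddle point?

In the reactant, C3 carries a protonated carbonyl oxygen, and the formal positive charge stands on that oxygen. One neighbour of C3 is C4, the inner carbon of a vinyl group whose methylene end is C5. The other neighbour is C8, which bears an ethyl group and is doubly bonded to C1. C1 carries a further ethyl group and one hydrogen. The reaction as drawn is `CC/[C:8]([C:3](=[OH+])[CH:4]=[CH2:5])=[CH:1]\CC>>CC[C:8]1=[C:3](O)[CH+:4][CH2:5][C@@H:1]1CC`.

The step drawn here, read from left to right, is a Nazarov cyclisation.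

C5-C1 forms, joining the two ends of the chain. The product holds a five-membered ring. C5-C4 drops to a single bond, C8-C1 drops to a single bond, and C8-C3 rises to a double bond. The oxygen on C3 is now a hydroxyl group, and the formal positive charge stands on C4.

What is open is plain enough. How high does the saddle point stand? From which point does the count begin? How does the number move from one level to another on the same geometries? And where does the step end?

Unless something else is named, an energy here is an electronic energy at ωB97M-V/def2-TZVP on geometries from B3LYP-D3(BJ)/def2-SVP in the gas phase, and a barrier is counted from the reactant at its lowest located minimum. For this saddle point the calculation finds a 15.1 kcal/mol barrier in electronic energy above the reactant at its lowest located minimum at ωB97M-V/def2-TZVP//B3LYP-D3(BJ)/def2-SVP in the gas phase.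

From where else can the count begin? The path has a minimum of its own at its reactant end, and from there the calculation has a 13.9 kcal/mol barrier in electronic energy above the minimum at the reactant end of the path at ωB97M-V/def2-TZVP//B3LYP-D3(BJ)/def2-SVP in the gas phase.

Now the level, with the structures left untouched. On the geometries optimised at B3LYP-D3(BJ)/def2-SVP, the saddle point's and those of the minima on both sides, the barrier in electronic energy above the reactant at its lowest located minimum in the gas phase comes to 16.5 kcal/mol at B3LYP-D3(BJ)/def2-SVP, 17.2 kcal/mol at B3LYP/6-31G(d), 15.3 kcal/mol at M06-2X/6-31G(d), 13.4 kcal/mol at PBE0-D3(BJ)/def2-TZVP and 15.1 kcal/mol at ωB97M-V/def2-TZVP.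

Three shifts can be read from this series, one at a time. To begin with, going from B3LYP-D3(BJ)/def2-SVP to B3LYP/6-31G(d)//B3LYP-D3(BJ)/def2-SVP, in electronic energy in the gas phase, moves the barrier, counted from the reactant at its lowest located minimum, by 0.7 kcal/mol, which counts as about the same. Next, going from B3LYP-D3(BJ)/def2-SVP to M06-2X/6-31G(d)//B3LYP-D3(BJ)/def2-SVP, in electronic energy in the gas phase, lowers the barrier, counted from the reactant at its lowest located minimum, by 1.2 kcal/mol. Finally, going from B3LYP-D3(BJ)/def2-SVP to PBE0-D3(BJ)/def2-TZVP//B3LYP-D3(BJ)/def2-SVP, in electronic energy in the gas phase, lowers the barrier, counted from the reactant at its lowest located minimum, by 3.1 kcal/mol.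

Where does the step lead once the ring has closed? The path shows a reaction energy of -8.5 kcal/mol in electronic energy between the minima at the two ends of the path at B3LYP-D3(BJ)/def2-SVP in the gas phase. The step has a reaction energy of -10.3 kcal/mol in electronic energy between the minima at the two ends of the path at ωB97M-V/def2-TZVP//B3LYP-D3(BJ)/def2-SVP in the gas phase.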